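In `O=[S:8]1(=O)[CH2:3][C:7](F)=[C:6](Cl)[CH2:9]1>>O=[S:8]=O.F[C:7](=[CH2:3])[C:6](Cl)=[CH2:9]`, C3-S8 and C9-S8 have to be broken, C3-C7 and C6-C9 have to rise to double bonds, and C7-C6 has to drop to a single bond. The step drawn here, read from left to right, is a cheletropic loss of sulfur dioxide from a 3-sulfolene to a diene.

The reactant `O=[S:8]1(=O)[CH2:3][C:7](F)=[C:6](Cl)[CH2:9]1` is a five-membered ring of four carbon atoms and one sulfur atom. S8 carries two oxygen atoms, each drawn with a double bond, and its two neighbours in the ring are the methylene carbons C3 and C9. C3 is joined to C7, and C9 is joined to C6. C7 and C6 are linked to each other by the one carbon-carbon double bond of the ring. C7 bears a fluorine atom and C6 bears a chlorine atom. Each halogen therefore stands on an alkene carbon, next to a methylene carbon: the fluorine beside C3, the chlorine beside C9. Neither halogen stands on a carbon bonded to sulfur. The two ends of the ring carry different halogens, so C3-S8 and C9-S8 are two different bonds as drawn.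

Once C3-S8 breaks and C9-S8 breaks, S8 departs with both of its oxygen atoms as sulfur dioxide, `O=S=O`. The four carbon atoms remain connected as an open chain running C3, C7, C6, C9, and this chain is the diene `[CH2:3]=[C:7](F)[C:6](=[CH2:9])Cl`. In this diene, C3 and C9 are the two methylene ends, while C7 and C6 are the two inner carbons. The fluorine atom stays on C7 and the chlorine atom stays on C6. The carbon-halogen bonds, the carbon-hydrogen bonds and the sulfur-oxygen bonds are all absent from the bonds that change, and no bond forms between atoms that are unbonded in the reactant. One molecule gives two, neither product contains a ring, and all three species are drawn neutral. How far along the path from `O=S1(=O)CC(F)=C(Cl)C1` to these two products does the saddle point lie?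

At B3LYP-D3(BJ)/def2-SVP in the gas phase: electronic energies, counted from the minimum at the reactant end of the path; a bond's progress is the share made of its change in Wiberg bond order between the path's two ends. The barrier comes to 19.5 kcal/mol, the reaction energy to -0.5 kcal/mol. At the saddle point C3-S8 measures 2.39 Å (bond order 0.31) and C9-S8 measures 2.22 Å (bond order 0.40). At the saddle point the two breaking bonds have come 53% of their way on the mean; its class, 408 steps computed alike, has a median of 54%, with eight of ten from 50% to 58%: this step lies inside that span. Up to a reaction energy of +1.1 kcal/mol, their median, these steps make up the half with the lower reaction energies, with saddle points at a median of 54%; the other half at 55%: within a point of each other: in this class the two halves do not part; this step is of the half with the lower reaction energies. From class to class: of the 87 classes computed alike, the third whose median reaction energies are the most downhill (-107.9 kcal/mol to -31.5 kcal/mol) has its classes' saddle points at a median of 27%, the middle third 39%, the third at the uphill end (-9.5 kcal/mol to +39.7 kcal/mol) 51%; this step's class, at +1.1 kcal/mol, is of the last third; for related steps textbooks know this direction, the more downhill the earlier the saddle point, as the Hammond postulate. A next step of this step's class has 4 points to allow for around the class's median: eight of ten or more of its steps keep within that. The def2-SVP basis is too small for the bonds of oxidised sulfur. With the geometries unchanged, a better level, ωB97M-V/def2-TZVP, gives this step a barrier of 34.0 kcal/mol and a reaction energy of +12.2 kcal/mol. In electronic energy the step is therefore uphill, not downhill. At ωB97M-V/def2-TZVP the median reaction energy for this step's class would be about +14 kcal/mol in place of +1.1 kcal/mol.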